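`CC[C:2](/[CH:4]=[CH:5]/COC[CH:3]=[CH2:1])=[CH2:8]`

Two bonds have to be made, C5-C3 and C8-C1, and no bond has to break outright: `CC[C:2](/[CH:4]=[CH:5]/COC[CH:3]=[CH2:1])=[CH2:8]>>CC[C:2]1=[CH:4][C@@H:5]2COC[C@@H:3]2[CH2:1][CH2:8]1`. The step drawn here, read from left to right, is an intramolecular Diels-Alder reaction.

I read the left side carefully. C8 is a terminal methylene on C2. C2 carries the ethyl group and is joined to C4. C4 is double-bonded to C5. So C8, C2, C4 and C5 make up the diene. C2 and C4 are its inner carbons, C8 and C5 its ends. C3 and C1 are the terminal alkene, with C1 as its methylene end. A tether runs from C5 through a methylene, an oxygen and a second methylene to C3. So diene and alkene belong to one molecule. Each end of the diene has to bond to one alkene carbon: C5 pairs with C3, C8 pairs with C1.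

Now the right side. It shows a five-membered ring holding the oxygen, fused to a six-membered ring of carbons. The ethyl group still stands on C2. C1 and C8 are now ring methylenes.

I list the other bonds. C4-C2 rises to a double bond. C5-C4 drops to a single bond. C2-C8 drops to a single bond. C3-C1 drops to a single bond. That is the bookkeeping done.

I fix my terms now. What follows is electronic energy at B3LYP-D3(BJ)/def2-SVP in the gas phase, with each barrier counted from the minimum at the reactant end of the path, wherever nothing else is named. The bond orders are of Wiberg's kind, in the IAO basis.

I walk the path from the reactant end, with my eye on C5 and C3, and on C8 and C1. 2% into the stretch of the path in which the bonds change, the electronic energy at B3LYP-D3(BJ)/def2-SVP in the gas phase stands at 8.6 kcal/mol above the minimum at the reactant end of the path; C5-C3 is 2.68 Å long (bond order 0.05), C8-C1 is 2.71 Å long (0.07).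

How high is the barrier? The climb comes out as a barrier of 17.9 kcal/mol at B3LYP-D3(BJ)/def2-SVP in the gas phase, in electronic energy, above the minimum at the reactant end of the path. Beside it stands a barrier of 23.2 kcal/mol at ωB97M-V/def2-TZVP//B3LYP-D3(BJ)/def2-SVP in the gas phase, in electronic energy, above the minimum at the reactant end of the path.

Where does the transition state lie? 44% of the stretch of the path in which the bonds change lies before the transition state.

How far have the two forming bonds come at the transition state? The two forming bonds have made 34% of their change in bond order at the transition state, on average: by that measure (under 40% early, over 60% late) it is early; where it lies on the way, in per cent of the stretch, is another measure. I note the shape of the path. The path runs in one stage.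

Beyond the transition state I look at C5-C3 and C8-C1 again. 76% into the stretch of the path in which the bonds change, the electronic energy at B3LYP-D3(BJ)/def2-SVP in the gas phase stands at 2.5 kcal/mol below the minimum at the reactant end of the path; C5-C3 is 1.97 Å long (bond order 0.76), C8-C1 is 1.83 Å long (0.86).

What remains? The path goes on beyond the point at 76% of that stretch: the energy there is still 38.8 kcal/mol above the minimum at the product end of the path. The calculation gives a reaction energy of -41.3 kcal/mol at B3LYP-D3(BJ)/def2-SVP in the gas phase, in electronic energy, between the minima at the two ends of the path.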